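`C[CH:1]=[CH2:9].O=[C:6]1NC[C:7]1=O`

Student: When propene inserts into the four-membered ring of this keto lactam, how does the ring expansion actually run along its path?

Let us begin with the bonds. C1-C6 forms, C9-C7 forms, and C6-C7 breaks. The alkene is `C[CH:1]=[CH2:9]`: C1 is the carbon that bears the methyl group, and C9 is the methylene end. The ring partner is `O=[C:6]1NC[C:7]1=O`, a ring of four atoms as drawn, in which C6 is the carbonyl carbon bonded to nitrogen and C7 is the neighbouring ketone carbon. The two carbonyl carbons are bonded to each other. In the product `C[CH:1]1[C:6](=O)NC[C:7](=O)[CH2:9]1` the two alkene carbons stand between C6 and C7, so the ring as drawn now counts six atoms, and C1-C9 drops to a single bond. The reacting atoms C1, C9, C7 and C6 make up a ring of four atoms at the transition state.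

That leaves several things open. Do the two new bonds change together or one after the other? Where on the path does the transition state lie? How high is the barrier?

Two conventions have to be fixed for what comes next. For the energies, the level is B3LYP-D3(BJ)/def2-SVP in the gas phase and the energies are given in electronic energy, unless something else is named; a barrier is counted from the complex of the two partners. For the bonds, bond orders are Wiberg bond orders in the IAO basis.

Now we walk from the reactant end. The things to look at near the start are the two gaps between the alkene carbons and the carbonyl carbons, and the ring bond that has to open. In the calculation, 4% into the stretch of the path in which the bonds change, the electronic energy at B3LYP-D3(BJ)/def2-SVP in the gas phase stands at 17.2 kcal/mol above the complex of the two partners; C1-C6 is 2.57 Å long (bond order 0.02), C9-C7 is 2.31 Å long (0.12), C6-C7 is 1.61 Å long (0.81).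

Next comes the top of the profile, with the same three distances to watch. There, 43% into that stretch the energy stands at 45.8 kcal/mol; C1-C6 is 2.34 Å long (bond order 0.16), C9-C7 is 1.76 Å long (0.62), C6-C7 is 1.87 Å long (0.51). On the location of the saddle point, the transition state lies at 43% of the stretch of the path in which the bonds change. Comparing the two new bonds at this place, at the transition state, C1-C6 is less advanced than C9-C7.

Now to your question about the height. The computed profile has a barrier in electronic energy above the complex of the two partners at B3LYP-D3(BJ)/def2-SVP in the gas phase that comes to 45.8 kcal/mol. A single-point energy on the same geometries yields a barrier in electronic energy above the complex of the two partners at ωB97M-V/def2-TZVP//B3LYP-D3(BJ)/def2-SVP in the gas phase that comes to 47.4 kcal/mol.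

Beyond the top, look at how things stand at the methyl-bearing carbon and at what remains of the old ring bond. On the product side, 74% into the stretch of the path in which the bonds change, the electronic energy at B3LYP-D3(BJ)/def2-SVP in the gas phase stands at 15.2 kcal/mol above the complex of the two partners; C1-C6 is 2.11 Å long (bond order 0.60), C9-C7 is 1.53 Å long (0.94), C6-C7 is 2.20 Å long (0.11).

What remains is your question about the sequence of the two new bonds. The optimised path has one answer for the whole stretch: along the path C1-C6 lags behind C9-C7.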